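The bonds come before anything else. In `C1COC([C:8]#[N+:7][S-:9])O1.C[C:4](C)=[N:5]C(F)(F)F>>C[C:4]1(C)[S:9][N:7]=[C:8](C2OCCO2)[N:5]1C(F)(F)F` I must make C8-N5 and S9-C4. Two bonds form. C8-N7 is drawn triple on the left and double on the right. N5-C4 drops to a single bond. C4 carries two methyl groups, N5 carries the trifluoromethyl group, and C8 carries a ring with two oxygen atoms. S9 bears the negative formal charge, and its neighbour N7 bears the positive one. Then C4, S9, N7, C8 and N5 close a ring. As drawn, from left to right, this step is a 1,3-dipolar cycloaddition of a nitrile sulfide to an imine.

Now my questions. How high is the barrier of this one saddle point? Which kind of energy do I quote? From which zero do I count?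

I commit to one setting before any number: here the level is ωB97M-V/def2-TZVP//B3LYP-D3(BJ)/def2-SVP in the gas phase, energies are told in electronic energy and a barrier is measured from the separated molecules, save where something else is named. Bare electronic energy is my starting line. The saddle point carries a 3.3 kcal/mol barrier at ωB97M-V/def2-TZVP//B3LYP-D3(BJ)/def2-SVP in the gas phase, in electronic energy, above the separated molecules.

Zero-point energy is the vibrational energy that a molecule keeps even at its lowest level. I take that term on board. Going from electronic energy to electronic energy with zero-point energy at B3LYP-D3(BJ)/def2-SVP in the gas phase raises the barrier, counted from the separated molecules, by 1.2 kcal/mol. With that term I note a 4.5 kcal/mol barrier at ωB97M-V/def2-TZVP//B3LYP-D3(BJ)/def2-SVP in the gas phase, in electronic energy with zero-point energy, above the separated molecules.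

Going from electronic energy to enthalpy at B3LYP-D3(BJ)/def2-SVP in the gas phase moves the barrier, counted from the separated molecules, by 0.7 kcal/mol: the two values count as about the same. I write down a 4.0 kcal/mol barrier at ωB97M-V/def2-TZVP//B3LYP-D3(BJ)/def2-SVP in the gas phase, in enthalpy, above the separated molecules.

Free energy is the next stop. The calculation places the saddle point at a 19.0 kcal/mol barrier at ωB97M-V/def2-TZVP//B3LYP-D3(BJ)/def2-SVP in the gas phase, in free energy (harmonic, 1 atm), above the separated molecules. Going from electronic energy to free energy (harmonic, 1 atm) at B3LYP-D3(BJ)/def2-SVP in the gas phase raises the barrier, counted from the separated molecules, by 15.7 kcal/mol.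

The next entry I hold is a 19.3 kcal/mol barrier at ωB97M-V/def2-TZVP//B3LYP-D3(BJ)/def2-SVP in the gas phase, in free energy (low modes after Grimme, 1 atm), above the separated molecules.

The standard state is my last change of kind. The harmonic count now gives a 17.1 kcal/mol barrier at ωB97M-V/def2-TZVP//B3LYP-D3(BJ)/def2-SVP in the gas phase, in free energy (harmonic, 1 M), above the separated molecules. With the low modes treated, I note a 17.4 kcal/mol barrier at ωB97M-V/def2-TZVP//B3LYP-D3(BJ)/def2-SVP in the gas phase, in free energy (low modes after Grimme, 1 M), above the separated molecules.

Now the zero itself. Two partners can start apart, or from the complex they form. I move the zero to that complex. The climb from there is a 12.8 kcal/mol barrier at ωB97M-V/def2-TZVP//B3LYP-D3(BJ)/def2-SVP in the gas phase, in electronic energy, above the complex of the two partners. Counted from the complex of the two partners the barrier in electronic energy at B3LYP-D3(BJ)/def2-SVP in the gas phase is 12.5 kcal/mol higher than counted from the separated molecules. The depth of the complex is no sharp number here: in a double-zeta basis close partners borrow each other's basis functions, and that lowers both the complex and the transition state by a few kcal/mol against the separated molecules. In free energy, the same complex as zero gives a 16.2 kcal/mol barrier at ωB97M-V/def2-TZVP//B3LYP-D3(BJ)/def2-SVP in the gas phase, in free energy (harmonic, 1 atm), above the complex of the two partners.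

Where does the step lead? The step has a reaction energy of -27.9 kcal/mol at B3LYP-D3(BJ)/def2-SVP in the gas phase, in electronic energy, between the minima at the two ends of the path. It ends with a reaction energy of -34.7 kcal/mol at ωB97M-V/def2-TZVP//B3LYP-D3(BJ)/def2-SVP in the gas phase, in electronic energy, between the minima at the two ends of the path.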